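What could the forecaster see, and what could it not? It could see the drawn structures and the bonds that change; it could see no number of the calculation. The step as drawn is `N#Cc1cccc(-[n:1]2[n:3][n:5][c:2](C(F)(F)F)[n:6]2)c1>>N#Cc1cccc([N-:1][N+:6]#[C:2]C(F)(F)F)c1.[N:3]#[N:5]`. As drawn, from left to right, this step is a loss of dinitrogen from a 2,5-disubstituted tetrazole to a nitrile imine.

What does the drawing settle? The reactant holds a five-membered ring of four nitrogens and one carbon. Around that ring run N1, N3, N5, C2 and N6. N1 bears a benzene ring with a cyano group in the meta position, and C2 bears the trifluoromethyl group. Two ring bonds break, C2-N5 and N1-N3. N3 and N5 leave as dinitrogen. The other product is drawn with a triple bond between N6 and C2, a negative charge on N1 and a positive charge on N6. The drawing stays silent on three things: the height of the barrier, the stretch of the two breaking bonds at the saddle point, and the position of that saddle point along the path.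

For each of these, the forecaster had to reason from the structures alone. The forecaster reasoned that a tetrazole ring of this type should be robust and should need strong heating. The forecaster reasoned that the trifluoromethyl group would raise the barrier and that the electron-poor aryl group would partly offset that. The forecaster concluded with one committed figure for the barrier. The forecaster judged N1-N3 to be the weaker bond and expected it to be stretched considerably. The forecaster expected C2-N5 to be the longer of the two at the saddle point, because the carbon end should lag; that inference is mistaken, since a breaking bond that lags is stretched less, not more. The forecaster concluded that a like stretch of both bonds and a fairly well formed dinitrogen fragment would put the transition state in a central position.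

Each of those claims needs a number to test it, and energy comes first. Unless something else is named, an energy here is an electronic energy at ωB97M-V/def2-TZVP on geometries from B3LYP-D3(BJ)/def2-SVP in the gas phase, and a barrier is counted from the reactant at its lowest located minimum. How far apart do the two sides of the reaction lie? The calculation finds a reaction energy of 21.8 kcal/mol in electronic energy between the separate, relaxed molecules of the two sides at ωB97M-V/def2-TZVP//B3LYP-D3(BJ)/def2-SVP in the gas phase. And how high is the pass between them? The path crosses it with a barrier in electronic energy above the reactant at its lowest located minimum at ωB97M-V/def2-TZVP//B3LYP-D3(BJ)/def2-SVP in the gas phase that comes to 47.0 kcal/mol. The blind forecast of 41.0 kcal/mol for the barrier in electronic energy above the reactant at its lowest located minimum at ωB97M-V/def2-TZVP//B3LYP-D3(BJ)/def2-SVP in the gas phase came out 6.0 kcal/mol too low.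

Now the geometry, one breaking bond at a time. The carbon-nitrogen bond comes first, and the path has C2-N5 measuring 1.35 Å at the reactant end of the path and C2-N5 measuring 1.77 Å at the transition state. The forecast of 2.00 Å for C2-N5 came out 0.23 Å too long. For the nitrogen-nitrogen bond, the path has N1-N3 measuring 1.34 Å at the reactant end of the path and N1-N3 measuring 2.34 Å at the transition state. The forecast of 1.85 Å for N1-N3 came out 0.49 Å too short.

A distance alone leaves a further question open: how much bonding remains at the saddle point, and where has the charge gone? Charges are IAO charges and bond orders are Wiberg bond orders in the IAO basis, at B3LYP-D3(BJ)/def2-SVP. The calculation assigns N1 a charge of 0.16 e on N1 at the reactant end of the path and a charge of -0.17 e on N1 at the transition state. The departing pair starts from a charge of -0.09 e on N3 at the reactant end of the path and reaches a charge of 0.00 e on N3 at the transition state. Its partner has a charge of -0.17 e on N5 at the reactant end of the path and a charge of 0.00 e on N5 at the transition state.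

Next, the bonding itself. The saddle point carries a C2-N5 bond order of 0.52 and an N1-N3 bond order of 0.23. The two bonds that become triple bonds carry a C2-N6 bond order of 1.82 and an N3-N5 bond order of 2.60. What is the sequence along the path? Along the path N1-N3 changes before C2-N5. The path runs in two stages through a single transition state, with no minimum between them.

How far has each breaking bond come at the top? C2-N5 stands at 61% of its change in bond order at the transition state. N1-N3 stands at 82% of its change in bond order. The two breaking bonds have made 72% of their change in bond order on average. The blind forecast that the transition state would be central does not hold: the saddle point is late.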